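Student: What do these two additions share, and where do the drawings set them apart?

Tutor: Here are both as drawn, the first reaction `[NH+](=[CH:10]\[OH:11])/[CH2-:14].N[CH:9]=[O:13]>>N[CH:9]([OH:13])[CH2:14]N[CH:10]=[O:11]` and the second reaction `[NH2+]=[C-:5][N:15]=[O:12].N[C:7]#[N:1]>>N[c:7]1[n:1][c:5](N)[n:15][o:12]1`.

Take the first reaction. Two molecules go in. One is `[NH+](=[CH:10]\[OH:11])/[CH2-:14]`, a chain of four heavy atoms. The methylene carbon C14 carries a formal negative charge and is bonded to a nitrogen that carries a formal positive charge and one hydrogen. That nitrogen is double-bonded to C10, and C10 holds one hydrogen and the hydroxyl group made of O11 and H11. The charges cancel, and the molecule is neutral overall. The other molecule is formamide, `N[CH:9]=[O:13]`: an amino group on the carbonyl carbon C9, which is double-bonded to O13 and holds one hydrogen. Count the bonds to hydrogen off the drawings: five in the charged chain, three in formamide, eight in all.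

Now the changes. C9-C14 forms, which ties the methylene carbon to the carbonyl carbon of formamide. O13-H11 forms and O11-H11 breaks: the hydrogen of the hydroxyl group passes from one oxygen to the other. C9-O13 drops to a single bond, as does the bond between C10 and its nitrogen, and C10-O11 rises to a double bond. Two bonds form and one breaks. The product `N[CH:9]([OH:13])[CH2:14]N[CH:10]=[O:11]` is a single chain. C9 is now a saturated carbon with four different neighbours: the amino group, a new hydroxyl group, a hydrogen and C14. C14 has become a plain methylene group with no formal charge. Its nitrogen, also free of charge, still has its hydrogen and now bears a formyl group, C10 with O11. What was a carbonyl group in formamide is a hydroxyl-bearing carbon, and what was a hydroxyl-bearing carbon in the partner is a carbonyl group.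

All barriers here stand at ωB97M-V/def2-TZVP on geometries from B3LYP-D3(BJ)/def2-SVP in the gas phase; each barrier is counted from the separated molecules. A frequency calculation at B3LYP-D3(BJ)/def2-SVP gives the zero-point and thermal terms; the temperature is 298.15 K. From electronic energy to free energy, the first reaction's barrier in kcal/mol reads 1.7 (electronic energy), 3.4 (zero-point energy added), 1.7 (enthalpy), 16.0 (free energy, harmonic, 1 atm), 14.2 (free energy, low modes after Grimme, 1 M).

The second reaction also takes in two molecules. `[NH2+]=[C-:5][N:15]=[O:12]` has in the middle of its chain the carbon C5, which carries a formal negative charge and no hydrogen. On one side C5 is double-bonded to a nitrogen with two hydrogens and a formal positive charge. On the other side it is single-bonded to N15, and N15 is double-bonded to O12, a nitroso group. Its partner is cyanamide, `N[C:7]#[N:1]`: an amino group on C7, and C7 triple-bonded to N1. The amino group of cyanamide holds two hydrogens as well.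

C5-N1 forms and C7-O12 forms. Two bonds form, and no bond breaks. The two ends of the three-atom unit C5, N15, O12 meet the two atoms of the cyano group, so a ring closes. At the saddle point the reacting atoms form a ring of five atoms. The product `N[c:7]1[n:1][c:5](N)[n:15][o:12]1` is a ring of five members, drawn with delocalised bonds: O12, N15, C5, N1 and C7 in turn, back to O12. Each ring carbon keeps its amino group outside the ring. The formal charges are gone, the double bond from C5 to the nitrogen outside the ring has dropped to a single bond, and the triple bond of cyanamide is no longer drawn.

For the second reaction, in kcal/mol: 0.3 in electronic energy, 1.9 with zero-point energy, 0.8 as an enthalpy, 13.4 as a free energy (harmonic, 1 atm), 11.4 as a free energy (low modes after Grimme, 1 M). At 298.15 K a move of the standard state from 1 atm to 1 M takes 1.9 kcal/mol (RT ln 24.46) off both free-energy barriers: two molecules become one saddle point in each reaction. Apart from the standard state, the last step moves the first reaction's barrier by about +0.2 and the second's by about -0.1 kcal/mol: the low modes' treatment after Grimme.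

Set the drawings next to each other: in the first reaction a hydrogen is among the atoms whose bonds form or break, in the second reaction none is; both start from two molecules and end as one. The drawings show further likenesses. Each reaction pairs two kinds of molecule. One has a formal negative charge on carbon and a formal positive charge on the neighbouring nitrogen. The other is a neutral partner with an amino group on a carbon multiply bonded to a heteroatom. In each, the charged carbon makes one of the two new bonds, and the formal charges are absent from the product. They part in much else. The first reaction ends in an open chain, the second reaction in a ring. The first makes a carbon-carbon bond and an oxygen-hydrogen bond; the second makes a carbon-nitrogen bond and a carbon-oxygen bond. The first reaction's partner offers a carbonyl group, the second reaction's a cyano group. The hydrogens of the second reaction all stay on the nitrogens where they began, while one hydrogen of the first reaction changes its oxygen.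

For the hydrogen transfer with its carbon-carbon bond and the ring closure of the nitroso compound, in electronic energy the first reaction's barrier is the higher by 1.4 kcal/mol, in free energy (low modes after Grimme, 1 M) by 2.8 kcal/mol: the gap has grown by 1.4 kcal/mol. H11 leaves O11 for O13, and the first reaction's zero-point step, +1.7 kcal/mol, lies above the last tenth of the 241 reactions from two molecules, where a hydrogen goes from oxygen to oxygen: median +0.1, first and last tenth -1.2 and +1.2 kcal/mol. Around C5, N1, C7, O12 and N15 every changing bond joins carbon, nitrogen or oxygen, and among the 528 reactions from two molecules with no hydrogen among the atoms whose bonds form or break the zero-point step has a median of +1.4 and its first and last tenth at +0.3 and +2.2 kcal/mol: the second reaction's, +1.6 kcal/mol, lies between these two tenths. Both additions join two molecules into one, and adding zero-point energy moves the first reaction's barrier by +1.7 and the second's by +1.6 kcal/mol: about the same step in both. O11-H11 breaks while O13-H11 forms, and above 2,500 cm-1 the first reaction has eight modes in the two separate molecules and seven at the saddle point, the second four and four; in both the first count equals the number of bonds to hydrogen atoms. In the calculation, the modes above 2,500 cm-1 move the first reaction's barrier by -6.0 and the second's by +0.1 kcal/mol: the first reaction's part is the lower by 6.1 kcal/mol; all other modes together move the first's by +7.7 and the second's by +1.5 kcal/mol. Looking past these two drawings, in 72 of 100 pairs of this kind the zero-point step is the lower where a hydrogen is among the atoms whose bonds form or break; in this pair the two steps are about the same.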